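The bonds that have to be made and broken are named by the atom labels in `C[CH:4]=[N+:9]=[N-:1].COC[CH:3]=[S:2]>>COC[C@H:3]1[N:1]=[N:9][C@@H:4](C)[S:2]1`. As drawn, from left to right, this step is a 1,3-dipolar cycloaddition of a diazo compound to a thiocarbonyl group. One reactant is diazoethane: C4 carries a methyl group and one hydrogen and is double-bonded to the inner nitrogen N9, which bears the formal positive charge, while the terminal nitrogen N1 bears the formal negative charge. The other reactant is a thioaldehyde: C3 carries a methoxymethyl group and one hydrogen and is double-bonded to S2. C4-S2 forms, and N1-C3 forms. C4-N9 drops to a single bond, and S2-C3 drops to a single bond. Neither reactant loses a bond outright. The product is a neutral five-membered ring of one sulfur, two nitrogens and two carbons, with a double bond between its two nitrogens. Each ring carbon is a stereocentre as drawn, C3 with the methoxymethyl group and C4 with the methyl group. Electronic energies in the gas phase are used throughout; both levels are run on one set of geometries, from B3LYP-D3(BJ)/def2-SVP; reaction energies are differences between the separate, relaxed molecules of the two sides. For this step the calculation gives a reaction energy of -30.9 kcal/mol at B3LYP/def2-SVP and of -37.9 kcal/mol at B3LYP-D3(BJ)/def2-SVP: a shift of -7.0 kcal/mol. Within the class, over 71 counted steps, the median shift is -8.1 kcal/mol, with eight of ten between -9.5 kcal/mol and -6.2 kcal/mol; this step, one of those counted, lies inside that span. As to a further step of the class, the class's rule gives its reaction energy at B3LYP-D3(BJ)/def2-SVP as the one at B3LYP/def2-SVP less 8.1 kcal/mol, with a margin of 1.9 kcal/mol (how far the span above reaches from its median); the margin is on the shift between the two levels alone, not on how accurate either level is. On this step: -30.9 kcal/mol less 8.1 kcal/mol gives -39.0 kcal/mol, where B3LYP-D3(BJ)/def2-SVP gives -37.9 kcal/mol; the difference, 1.1 kcal/mol, is inside the margin.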